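I start from the drawing: `[CH2:5]=[CH2:9].[H]/N=[C:1](\C(=O)O)[NH2:8]>>[H]/N=[C:1](\C(=O)O)[CH2:9][CH2:5][NH2:8]`. The forecaster pictured the double bond slipping into a carbon-nitrogen single bond, through a four-membered ring. I read the atoms before going on. Partner A is `[H]/N=[C:1](/[NH2:8])C(=O)O`, which bears C1 and N8, and partner B is `[CH2:5]=[CH2:9]`, which bears C5 and C9. C1 carries the amino nitrogen N8, a doubly bonded nitrogen and the acid group. C5 and C9 are the two ends of a double bond. C9-C1 forms. C5-N8 forms. C1-N8 breaks. C9-C5 drops to a single bond. The drawn product keeps the acid group and the doubly bonded nitrogen on C1. N8 now sits on C5, and C5 is tied to C9, which is tied to C1. The reacting atoms C1, N8, C5 and C9 make a ring of four atoms at the transition state.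

Now the forecaster's line of thought. The forecaster reasoned that a four-center shift of this kind would be strongly disfavored electronically. It reasoned that no stepwise ionic route would offer a way around. The forecaster argued that C1 should be electrophilic. That pull should lower the barrier somewhat. The forecaster expected C1-N8 to be hard to break, because the lone pair of N8 should spread toward the doubly bonded nitrogen and strengthen that bond. The forecaster concluded with a figure for the barrier. The forecaster reasoned that a barrier of that size should put the transition state at the centre of the path. It expected C1-N8 and C5-N8 to have similar stretched lengths, each roughly midway between bonded and nonbonded.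

I turn to the calculation. What follows is electronic energy at ωB97M-V/def2-TZVP on geometries from B3LYP-D3(BJ)/def2-SVP in the gas phase wherever nothing else is named, with each barrier counted from the complex of the two partners. How much does bending each molecule cost? Partner A needs 12.9 kcal/mol of electronic energy to distort partner A into its transition-state shape at B3LYP-D3(BJ)/def2-SVP in the gas phase. Partner B needs 20.8 kcal/mol of electronic energy to distort partner B into its transition-state shape at B3LYP-D3(BJ)/def2-SVP in the gas phase. The 12.9 kcal/mol of electronic energy to distort partner A, the 20.8 kcal/mol of electronic energy to distort partner B and the electronic interaction energy of 14.7 kcal/mol between them add up to the barrier of 48.4 kcal/mol in electronic energy above the separated molecules at B3LYP-D3(BJ)/def2-SVP in the gas phase. I move on to the climb itself. The step costs a 56.3 kcal/mol barrier in electronic energy above the complex of the two partners at ωB97M-V/def2-TZVP//B3LYP-D3(BJ)/def2-SVP in the gas phase. The blind forecast of 60.0 kcal/mol for the barrier in electronic energy above the complex of the two partners at ωB97M-V/def2-TZVP//B3LYP-D3(BJ)/def2-SVP in the gas phase lies 3.7 kcal/mol over the calculated value. The other end of the path comes next, with a reaction energy in electronic energy between the minima at the two ends of the path at ωB97M-V/def2-TZVP//B3LYP-D3(BJ)/def2-SVP in the gas phase that comes to -10.8 kcal/mol.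

I go to the ring, one bond at a time. I begin with C5-N8. The optimised structure has a C5-N8 distance of 1.70 Å at the transition state. The forecast of 2.00 Å for C5-N8 is 0.30 Å longer than the calculated value. Then C1-N8. The calculation has a C1-N8 distance of 1.36 Å at the reactant end of the path and a C1-N8 distance of 1.48 Å at the transition state. The forecast of 2.05 Å for C1-N8 is 0.57 Å longer than the calculated value. I set the two side by side. C5-N8 at the transition state, 1.70 Å, is longer than C1-N8, 1.48 Å. One bond remains. The carbon pair comes with a C9-C1 distance of 2.35 Å at the transition state and a C9-C1 distance of 1.51 Å at the product end of the path.

What do the orbitals say? The gap from the HOMO of partner A to the LUMO of partner B at B3LYP-D3(BJ)/def2-SVP, 6.8 eV, is larger than the gap from the HOMO of partner B to the LUMO of partner A at B3LYP-D3(BJ)/def2-SVP, 6.2 eV. Lengths alone leave me short of a measure, and I want one for each bond. The charges are IAO charges and the bond orders are of Wiberg's kind, in the IAO basis, at B3LYP-D3(BJ)/def2-SVP. Where does the charge go? Partner A has given up 0.12 e of charge at the transition state, and partner B has taken up 0.12 e of charge at the transition state. On the atoms I note N8 with a charge of -0.48 e at the reactant end of the path and N8 with a charge of -0.29 e at the transition state. At the other end of the ring I note C9 with a charge of -0.28 e at the reactant end of the path and C9 with a charge of -0.52 e at the transition state.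

Now the bonds, in order of the list I made. The optimised structure carries a bond order of 0.18 for C9-C1, a bond order of 0.68 for C5-N8 and a bond order of 0.90 for C1-N8. The old double bond stands at a bond order of 1.21 for C9-C5. How far has each one come? C5-N8 has covered 66% of the way to its product bond order. C9-C1 has covered 18% of the way to its product bond order. C1-N8 has covered 25% of the way to its product bond order. On average the three forming and breaking bonds stand at 36% of their change in bond order. The blind forecast that the transition state would be central does not hold: this is an early transition state.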